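A methyl group sits on each end of the carbon-nitrogen double bond, and the next carbon along the chain carries an amino group and a dimethylamino group: `C/[N:6]=[C:1](/C)[CH:4](N)[N:2](C)C>>C[N:6]1[C:1](C)([N:2](C)C)[CH:4]1N`. Two carbon-nitrogen bonds form, a carbon-nitrogen bond breaks and a carbon-nitrogen double bond becomes a single bond: this pattern the step shares with the other members of its class, steps that start from one molecule, all from a public data set, all recomputed at one level. Of a structure only the changing bonds, and which of them have an atom in common, decide on membership; 10 non-hydrogen atoms is the largest member's size.

What is the starting molecule? It is an open-chain imine with no ring and no formal charge. N6 carries a methyl group and is doubly bonded to C1. C1 carries the second methyl group and a single bond to C4. C4 bears one hydrogen, the amino group and N2, and N2 bears two methyl groups.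

Which bonds change? The C4-N2 bond breaks and the new N2-C1 bond forms. In the same step the new C4-N6 bond forms, and C1-N6 drops to a single bond.

What shape do these atoms take at the saddle point? There N2, C1, C4 and N6 form a ring of four atoms.

What is new in the product? It holds a three-membered ring of C1, C4 and N6, an aziridine. C1 now bears the dimethylamino group and its methyl group, C4 bears N6 in place of N2, and N6 is a ring nitrogen with its methyl group.

One level throughout, B3LYP-D3(BJ)/def2-SVP, gas phase, geometries and harmonic frequencies included; in this class one molecule passes through the saddle point; each barrier is taken from the minimum at the reactant end of the path. Vibrations keep half a quantum each even at absolute zero: the zero-point energy; its change on the way to the saddle point goes into the barrier. This step's barrier is 63.2 kcal/mol in electronic energy and 60.3 kcal/mol with zero-point energy: a correction of -2.9 kcal/mol. -1.9 kcal/mol is the median correction over 97 of the class's steps, and -3.4 kcal/mol to -1.0 kcal/mol holds four in five of them; the step told here lies inside that range. An estimate for a further step of the class: its electronic barrier with 1.9 kcal/mol taken off, give or take 1.5 kcal/mol; at least four counted steps in five bear that out. Here: 63.2 kcal/mol less 1.9 kcal/mol leaves 61.3 kcal/mol, against 60.3 kcal/mol computed: 1.0 kcal/mol apart, inside the margin.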